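What can be read off the drawings alone? The first partner, `CC(C)=[C:6]=[O:1]`, carries two methyl groups on the carbon next to C6, and C6 is doubly bonded to O1. The second partner, `[OH:3][CH:8]1C[CH2:2]1`, is a ring of three carbons with a hydroxyl group, O3 and H3, on C8. C2 is a methylene carbon of that ring, directly joined to C8. The product is `CC(C)=C(O)CCC=O`, an open chain.

Which bonds have to change to get there? C2-C6 forms and O1-H3 forms. C8-C2 breaks and O3-H3 breaks. C8-O3 rises to a double bond, and C6-O1 drops to a single bond. The reacting atoms H3, O3, C8, C2, C6 and O1 form a ring of six atoms at the transition state.

What would one expect from this alone? The forecaster reasoned that six atoms in a cyclic array could reorganise in one continuous stage, and it expected no hidden intermediate. Within the hydrogen shift, the forecaster thought that O3-H3 should loosen before O1-H3 is made. It reasoned that the proton must be set free by growing carbonyl character at O3 before O1 would bind it firmly. The forecaster argued that the opening of the small ring and the making of a carbonyl and an enol should make the step strongly downhill. The saddle point was nevertheless expected to be central. For the barrier, the forecaster pictured the cost of opening a ring bond as offset by a reactive ketene.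

Before any of this is tested, what do the quantities mean? On the bonding side, the bond orders are of Wiberg's kind, in the IAO basis and the charges are IAO charges. On the energy side, energies are given in electronic energy at B3LYP-D3(BJ)/def2-SVP in the gas phase, unless something else is named, and a barrier is counted from the complex of the two partners.

Where do the atoms stand at the reactant end of the stretch? The contact from C2 to C6 and the place of H3 between its two oxygens are the things to look at: 3% into the stretch of the path in which the bonds change, the electronic energy at B3LYP-D3(BJ)/def2-SVP in the gas phase stands at 15.0 kcal/mol above the complex of the two partners; C2-C6 is 2.46 Å long (bond order 0.07), O1-H3 is 1.78 Å long (0.07), C8-C2 is 1.55 Å long (0.89), O3-H3 is 0.97 Å long (0.79).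

The next thing to know is where the top of the path is. In the calculation, the transition state lies at 52% of the stretch of the path in which the bonds change. How high is it there? The path's own level yields a barrier of 30.1 kcal/mol in electronic energy above the complex of the two partners at B3LYP-D3(BJ)/def2-SVP in the gas phase. A single-point energy on the same geometry leads to a barrier of 33.5 kcal/mol in electronic energy above the complex of the two partners at ωB97M-V/def2-TZVP//B3LYP-D3(BJ)/def2-SVP in the gas phase. Against the first of these, the blind forecast of 28.0 kcal/mol for the barrier in electronic energy above the complex of the two partners at B3LYP-D3(BJ)/def2-SVP in the gas phase lies 2.1 kcal/mol under the calculated value.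

How far have the bond changes come at that top? The blind forecast that the transition state would be central does not hold: judged by how far the bond changes have come, the transition state is early.

Beyond the top, the question is which oxygen has H3 and what remains of the ring bond: 76% into the stretch of the path in which the bonds change, the electronic energy at B3LYP-D3(BJ)/def2-SVP in the gas phase stands at 11.0 kcal/mol above the complex of the two partners; C2-C6 is 1.79 Å long (bond order 0.82), O1-H3 is 1.00 Å long (0.68), C8-C2 is 1.99 Å long (0.18), O3-H3 is 1.48 Å long (0.18).

Is there any pause on the way? On the shape of the path, the blind forecast that the path would run in one stage holds: the path runs in one stage.

What remains is the sequence within the hydrogen shift. For the breaking bond, O3-H3 reaches half of its change at 63% of the stretch of the path in which the bonds change, and for the forming bond, O1-H3 reaches half of its change at 63% of that stretch. The blind forecast that O3-H3 would change before O1-H3 along the path does not hold: along the path O3-H3 and O1-H3 change together.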